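How high is the barrier of the step `Clc1cccc([C:5]#[CH:4])c1.C1CO[BH:2]O1>>Clc1cccc(/[CH:5]=[CH:4]/[B:2]2OCCO2)c1` at each of five levels of theory, and what reaction energy does each level give?

C4-B2 and C5-H2 have to form, and B2-H2 has to break. The step drawn here, read from left to right, is a hydroboration of an alkyne by a free monomeric borane, boron and hydrogen adding to one side over four centres. In `[CH:4]#[C:5]c1cccc(Cl)c1`, C4 is the terminal alkyne carbon and carries its own hydrogen, while C5 carries the ring with the chlorine. In `[BH:2]1OCCO1`, B2 holds H2 and two oxygens and stands in a five-membered ring. Boron ends up on C4 and H2 ends up on C5, which gives `Clc1cccc(/[CH:5]=[CH:4]/[B:2]2OCCO2)c1`. C4-C5 is drawn triple on the left and double on the right.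

The saddle point of this step and the minima on both sides were optimised at B3LYP-D3(BJ)/def2-SVP, and each other level in this answer is a single point on those geometries. How high does the saddle point stand above the separated molecules? How far apart do the two sides of the step lie in energy? And how far does each number differ from one level to another?

Unless something else is named, an energy here is an electronic energy at B3LYP-D3(BJ)/def2-SVP in the gas phase and a barrier is counted from the separated molecules. On the optimised structures the calculation gives a 33.0 kcal/mol barrier in electronic energy above the separated molecules at B3LYP-D3(BJ)/def2-SVP in the gas phase. The whole step carries a reaction energy that comes to -54.4 kcal/mol in electronic energy between the separate, relaxed molecules of the two sides at B3LYP-D3(BJ)/def2-SVP in the gas phase. These two numbers are the reference for each shift in what comes next.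

What do two other functionals give on the basis set of the optimisation? The first of them is B3LYP/def2-SVP. Its single point returns a 38.4 kcal/mol barrier in electronic energy above the separated molecules at B3LYP/def2-SVP//B3LYP-D3(BJ)/def2-SVP in the gas phase. For the whole step it returns a reaction energy that comes to -50.2 kcal/mol in electronic energy between the separate, relaxed molecules of the two sides at B3LYP/def2-SVP//B3LYP-D3(BJ)/def2-SVP in the gas phase. Going from B3LYP-D3(BJ)/def2-SVP to B3LYP/def2-SVP//B3LYP-D3(BJ)/def2-SVP, in electronic energy in the gas phase, raises the barrier, counted from the separated molecules, by 5.4 kcal/mol.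

The second is ωB97X-D/def2-SVP. This single point yields a 31.7 kcal/mol barrier in electronic energy above the separated molecules at ωB97X-D/def2-SVP//B3LYP-D3(BJ)/def2-SVP in the gas phase. Beside it stands a reaction energy that comes to -55.8 kcal/mol in electronic energy between the separate, relaxed molecules of the two sides at ωB97X-D/def2-SVP//B3LYP-D3(BJ)/def2-SVP in the gas phase. Going from B3LYP-D3(BJ)/def2-SVP to ωB97X-D/def2-SVP//B3LYP-D3(BJ)/def2-SVP, in electronic energy in the gas phase, lowers the barrier, counted from the separated molecules, by 1.3 kcal/mol.

What comes out when the basis set changes and the functional of the optimisation stays? That case is B3LYP-D3(BJ)/def2-TZVP. The saddle point here carries a 38.0 kcal/mol barrier in electronic energy above the separated molecules at B3LYP-D3(BJ)/def2-TZVP//B3LYP-D3(BJ)/def2-SVP in the gas phase. The two sides of the step are linked by a reaction energy that comes to -49.7 kcal/mol in electronic energy between the separate, relaxed molecules of the two sides at B3LYP-D3(BJ)/def2-TZVP//B3LYP-D3(BJ)/def2-SVP in the gas phase. Going from B3LYP-D3(BJ)/def2-SVP to B3LYP-D3(BJ)/def2-TZVP//B3LYP-D3(BJ)/def2-SVP, in electronic energy in the gas phase, raises the barrier, counted from the separated molecules, by 5.0 kcal/mol.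

The remaining level changes functional and basis set at once. Its single point on the saddle point yields a 35.9 kcal/mol barrier in electronic energy above the separated molecules at M06-2X/6-311+G(d,p)//B3LYP-D3(BJ)/def2-SVP in the gas phase. For the whole step the calculation arrives at a reaction energy that comes to -49.7 kcal/mol in electronic energy between the separate, relaxed molecules of the two sides at M06-2X/6-311+G(d,p)//B3LYP-D3(BJ)/def2-SVP in the gas phase. Going from B3LYP-D3(BJ)/def2-SVP to M06-2X/6-311+G(d,p)//B3LYP-D3(BJ)/def2-SVP, in electronic energy in the gas phase, raises the barrier, counted from the separated molecules, by 2.9 kcal/mol.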